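Same two starting molecules on both paths, a sulfonyl azide and a lactone carrying a methylene on its ring; what differs is which nitrogen goes to which carbon. The azide is `CS(=O)(=O)N=[N+]=[N-]`, labelled `CS(=O)(=O)[N:3]=[N+:5]=[N-:4]`: N3 carries the sulfonyl group, N5 is the central nitrogen, N4 the terminal one. The lactone is `C=C1CCOC1=O`, labelled `O=C1OCC[C:8]1=[CH2:9]`: C8 is the ring carbon next to the carbonyl, C9 the methylene end of the carbon-carbon double bond.

The substituted carbon at substituted nitrogen path is drawn `CS(=O)(=O)[N:3]=[N+:5]=[N-:4].O=C1OCC[C:8]1=[CH2:9]>>CS(=O)(=O)[N:3]1[N:5]=[N:4][CH2:9][C@:8]12CCOC2=O`. Here N3-C8 and N4-C9 form, and C9 ends up between C8 and N4. The substituted carbon at terminal nitrogen path swaps the pairing: `CS(=O)(=O)[N:3]=[N+:5]=[N-:4].O=C1OCC[C:8]1=[CH2:9]>>CS(=O)(=O)[N:3]1[N:5]=[N:4][C@:8]2(CCOC2=O)[CH2:9]1`. Here N3-C9 and N4-C8 form, and C9 ends up between C8 and N3. Either way two bonds form, a new five-membered ring appears, and C8 becomes the carbon shared by that ring and the lactone ring. C8-C9 drops to a single bond on both paths, N3-N5 too. At each transition state the reacting atoms form a ring of five atoms.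

Open questions, for each path. How far has each forming bond come at the transition state? How even are the two? How high is the barrier from the shared start? And do the two pairings end up apart in energy?

Bookkeeping for the progress figures: bond orders are Wiberg bond orders in the IAO basis, at B3LYP-D3(BJ)/def2-SVP. Take the pairing drawn first. In the optimised saddle point, N3-C8 stands at 29% of its change in bond order at the transition state of the substituted carbon at substituted nitrogen path, and N4-C9 stands at 46% of its change in bond order. Now the swapped pairing, with its own two bonds: N3-C9 stands at 41% of its change in bond order at the transition state of the substituted carbon at terminal nitrogen path, and N4-C8 stands at 32% of its change in bond order.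

Next, the heights of the two barriers. Unless something else is named, an energy here is an electronic energy at ωB97M-V/def2-TZVP on geometries from B3LYP-D3(BJ)/def2-SVP in the gas phase and a barrier is counted from the separated molecules. The calculation finds that the barrier in electronic energy above the separated molecules at ωB97M-V/def2-TZVP//B3LYP-D3(BJ)/def2-SVP in the gas phase on the substituted carbon at terminal nitrogen path, 16.4 kcal/mol, and that on the substituted carbon at substituted nitrogen path, 15.5 kcal/mol, are about the same. Written as a gap, the barrier in electronic energy above the separated molecules at ωB97M-V/def2-TZVP//B3LYP-D3(BJ)/def2-SVP in the gas phase of the substituted carbon at substituted nitrogen path and that of the substituted carbon at terminal nitrogen path lie 0.9 kcal/mol apart, which counts as about the same. For the verdict on the two pairings, the substituted carbon at substituted nitrogen path and the substituted carbon at terminal nitrogen path lie too close to name a winner.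

What about the transition states themselves? Where on the path does each one sit? Computed, the transition state is early in both paths. How much bond making has happened overall at each one? Here the mean share of their change in bond order that the two forming bonds have made at the transition state of the substituted carbon at terminal nitrogen path, 36%, and that at the transition state of the substituted carbon at substituted nitrogen path, 37%, are about the same. How even are the two forming bonds within each structure? On that measure, the synchronicity at the transition state of the substituted carbon at substituted nitrogen path, 0.77, is smaller than that at the transition state of the substituted carbon at terminal nitrogen path, 0.87.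

Now the far end of each path, the two ring products. For these, the reaction energy in electronic energy between the separate, relaxed molecules of the two sides at ωB97M-V/def2-TZVP//B3LYP-D3(BJ)/def2-SVP in the gas phase on the substituted carbon at substituted nitrogen path, -30.3 kcal/mol, is lower than that on the substituted carbon at terminal nitrogen path, -29.0 kcal/mol.

One more pair of barriers to keep in these notes: the barrier in electronic energy above the separated molecules at B3LYP-D3(BJ)/def2-SVP in the gas phase on the substituted carbon at substituted nitrogen path, 6.6 kcal/mol, is lower than that on the substituted carbon at terminal nitrogen path, 8.6 kcal/mol.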